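`[RhH2+:6]<-1(<-[OH]C)(<-[CH:3](CN(C)[C@@H]2CCCC[C@H]2N(C(=O)c2ccc(cc2)O)C)=[CH2:2]1)(<-[P:4](C)(C)C)<-[P:5](C)(C)C`

You asked where H6 goes, and the drawing is the place to begin: `[RhH2+:6]<-1(<-[OH]C)(<-[CH:3](CN(C)[C@@H]2CCCC[C@H]2N(C(=O)c2ccc(cc2)O)C)=[CH2:2]1)(<-[P:4](C)(C)C)<-[P:5](C)(C)C>>[RhH+:6](<-[OH]C)([C@H:3]([CH3:2])CN(C)[C@@H]1CCCC[C@H]1N(C(c1ccc(O)cc1)=O)C)(<-[P:5](C)(C)C)<-[P:4](C)(C)C`. The source of the structures and energies is a neural network potential named OrbMol v2. Start at the far end, at the hydroxyl group on the benzene ring. Across that ring sits a carbonyl group, and its amide nitrogen bears a methyl group and joins a cyclohexane ring. The neighbouring ring carbon carries a second nitrogen, also with a methyl group, and from there a methylene group leads to C3. C3 and C2 make up the alkene, held side-on by Rh6, and here the walk reaches the metal. In the starting complex Rh6 holds two trimethylphosphine ligands and methanol. As drawn, the step is an insertion of an alkene into one rhodium-hydrogen bond of a cationic dihydride. C2-H6 forms, and Rh6-H6 and Rh6-C2 pass into an agostic contact.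

The drawing leaves some matters open. How does the alkene lie at the outset? The alkene starts lined up with the bond from Rh6 to H6, so no turn is in the barrier. What becomes of H6 and C2 on the metal? At the end H6 and C2 are held by Rh6 in an agostic contact that is not drawn. How many ligand arrangements stand behind the figures? One arrangement of the ligands was computed. What charge does the whole carry? The system holds one positive charge, with no counterion.

Now take the moving atoms, one bond at a time. Rh6-H6 goes from 1.57 Å through 1.61 Å at the saddle point to 1.83 Å. Rh6-C2 goes from 2.27 Å through 2.24 Å at the saddle to 2.31 Å. The angle C3-Rh6-H6 is about 100° before the step, about 85° in the transition state and 70° after the step. C2-H6 is 1.19 Å after the step. The saddle-point length of C2-H6 is left out, as the method fixes it less well. The alkene carbons and the metal tell the next part of the story. C3-C2 is 1.38 Å before the step, 1.42 Å at the saddle point and 1.50 Å after the step. Rh6-C3 passes from 2.18 Å at the saddle to 2.07 Å after the step. The phosphorus atoms finish the picture. Rh6-P4 reads 2.36 Å at the saddle point, against 2.41 Å before the step and 2.26 Å after the step. Rh6-P5 is 2.28 Å before the step, 2.32 Å in the transition structure and 2.38 Å after the step.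

The energies come last. OrbMol v2 imitates ωB97M-V/def2-TZVPD, and a small network trained at that level on like steps corrected its electronic energies. The electronic energies contain no zero-point energy, and a hydrogen moves in this step. Energies are gas-phase electronic energy, measured from the first minimum. The insertion of the alkene has a barrier that comes to 2.2 kcal/mol. One starting conformer underlies the barrier. Counted from the start, the final form is 3.5 kcal/mol lower. In one direction, forward or back, the barrier is near the error of the method. Only this one step of the cycle was computed.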